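In `CC(C)[C:7]1=[C:8](c2ccccc2)[O:10][C:3](=[O:9])[C:2]1=[O:6]`, C8 carries a phenyl group and C7 an isopropyl group, with a ring double bond between them. C3 carries O9 and C2 carries O6 as carbonyl oxygens, and O10 links C8 to C3.

What happens to these atoms? The step as drawn is `CC(C)[C:7]1=[C:8](c2ccccc2)[O:10][C:3](=[O:9])[C:2]1=[O:6]>>CC(C)[C:7]([C:8](c1ccccc1)=[O:10])=[C:2]=[O:6].[C-:3]#[O+:9]`.

As drawn, from left to right, this step is a loss of carbon monoxide from a furan-2,3-dione to an alpha-oxoketene.

Which bonds change? O10-C3 and C3-C2 break, and C3 leaves with O9 as carbon monoxide. C7-C8 drops to a single bond, O10-C8 rises to a double bond, and C2-C7 rises to a double bond in the ketene.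

What should this cost? The forecaster reasoned that both single bonds would break in one cyclic, allowed motion with new multiple bonds forming alongside. It expected that motion to keep the transition state from being very high. The forecaster reasoned that the lost single bonds would be nearly repaid by the triple bond of carbon monoxide, the new double bond of the ketene, the new carbonyl on C8 and the opening of the ring. It expected a reaction energy close to thermoneutral and slightly downhill.

How high is the barrier, then? Energies are given in electronic energy at ωB97M-V/def2-TZVP//B3LYP-D3(BJ)/def2-SVP in the gas phase, unless something else is named, and a barrier is counted from the reactant at its lowest located minimum. The calculation finds a barrier of 32.9 kcal/mol in electronic energy above the reactant at its lowest located minimum at ωB97M-V/def2-TZVP//B3LYP-D3(BJ)/def2-SVP in the gas phase. The blind forecast of 30.0 kcal/mol for the barrier in electronic energy above the reactant at its lowest located minimum at ωB97M-V/def2-TZVP//B3LYP-D3(BJ)/def2-SVP in the gas phase came out 2.9 kcal/mol too low.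

What becomes of that figure in the other kinds of energy? Next on the ladder comes a barrier of 29.9 kcal/mol in electronic energy with zero-point energy above the reactant at its lowest located minimum at ωB97M-V/def2-TZVP//B3LYP-D3(BJ)/def2-SVP in the gas phase. Then the step shows a barrier of 30.6 kcal/mol in enthalpy above the reactant at its lowest located minimum at ωB97M-V/def2-TZVP//B3LYP-D3(BJ)/def2-SVP in the gas phase. Going from electronic energy to free energy (harmonic, 1 atm) at B3LYP-D3(BJ)/def2-SVP in the gas phase lowers the barrier, counted from the reactant at its lowest located minimum, by 4.1 kcal/mol. The saddle point now stands at a barrier of 28.8 kcal/mol in free energy (harmonic, 1 atm) above the reactant at its lowest located minimum at ωB97M-V/def2-TZVP//B3LYP-D3(BJ)/def2-SVP in the gas phase. A different handling of the soft vibrations brings a barrier of 29.1 kcal/mol in free energy (low modes after Grimme, 1 atm) above the reactant at its lowest located minimum at ωB97M-V/def2-TZVP//B3LYP-D3(BJ)/def2-SVP in the gas phase.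

What does the reference state change? The standard state of a free energy for dissolved species fixes the concentration to which that free energy refers, stated per litre and not as a gas pressure. On this footing the harmonic figure reads as a barrier of 28.8 kcal/mol in free energy (harmonic, 1 M) above the reactant at its lowest located minimum at ωB97M-V/def2-TZVP//B3LYP-D3(BJ)/def2-SVP in the gas phase. The softer handling arrives at a barrier of 29.1 kcal/mol in free energy (low modes after Grimme, 1 M) above the reactant at its lowest located minimum at ωB97M-V/def2-TZVP//B3LYP-D3(BJ)/def2-SVP in the gas phase.

From where else can the count start? The path's own end offers a barrier of 32.9 kcal/mol in electronic energy above the minimum at the reactant end of the path at ωB97M-V/def2-TZVP//B3LYP-D3(BJ)/def2-SVP in the gas phase.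

Where does the step lead? The path ends with a 16.8 kcal/mol reaction energy in electronic energy between the minima at the two ends of the path at ωB97M-V/def2-TZVP//B3LYP-D3(BJ)/def2-SVP in the gas phase. The free products show a 15.4 kcal/mol reaction energy in electronic energy between the separate, relaxed molecules of the two sides at ωB97M-V/def2-TZVP//B3LYP-D3(BJ)/def2-SVP in the gas phase. The geometry method assigns a 24.5 kcal/mol reaction energy in electronic energy between the minima at the two ends of the path at B3LYP-D3(BJ)/def2-SVP in the gas phase. The blind forecast of -3.0 kcal/mol for the reaction energy in electronic energy between the separate, relaxed molecules of the two sides at ωB97M-V/def2-TZVP//B3LYP-D3(BJ)/def2-SVP in the gas phase came out 18.4 kcal/mol too low.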